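What happens along the path of the step `N#CC[C:8]#[N+:1][S-:5].C[C:3]1=[CH:7]CCC1=O>>C[C@:3]12C(=O)CC[C@H:7]1[C:8](CC#N)=[N:1][S:5]2`, and how high is its barrier?

The bonds to be made are C8-C7 and S5-C3. No bond breaks in this step. Two existing bonds change as drawn: C7-C3 drops to a single bond, and C8-N1, a triple bond in the left-hand reactant, stands as a double bond in the product.

In the left-hand reactant, C8 carries the cyanomethyl group and is bonded to N1, and N1 is bonded to S5. The formal positive charge stands on N1 and the formal negative charge on S5. The right-hand reactant is a five-membered ring with a carbonyl group. In it, C3 carries the methyl group and is bonded to the carbonyl carbon, while C7 carries one hydrogen.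

In the product, S5 is bonded to N1 and to C3, and C8 is bonded to C7 and still carries the cyanomethyl group. C3 keeps its methyl group and its bond to the carbonyl carbon, and both C3 and C7 are drawn as stereocentres. The left-hand reactant gives three atoms to the new ring and the right-hand reactant gives two. The product has two five-membered rings that share one bond.

The step drawn here, read from left to right, is a 1,3-dipolar cycloaddition of a nitrile sulfide to an alkene.

Two conventions are needed for the answer. For the energies, unless something else is named, an energy here is an electronic energy at B3LYP-D3(BJ)/def2-SVP in the gas phase, and a barrier is counted from the complex of the two partners. For the bonds, bond orders are Wiberg bond orders in the IAO basis.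

The pairs to watch along the path are C8 with C7 and S5 with C3. At 1% of the stretch of the path in which the bonds change the electronic energy at B3LYP-D3(BJ)/def2-SVP in the gas phase is 5.4 kcal/mol above the complex of the two partners, with C8-C7 at 2.59 Å (bond order 0.06), S5-C3 at 3.09 Å (0.04).

Where does the transition state lie? The transition state comes at 25% of the stretch of the path in which the bonds change. Judged by how far the bond changes have come, the transition state is early.

How high is the transition state? The calculation finds a barrier in electronic energy above the complex of the two partners at B3LYP-D3(BJ)/def2-SVP in the gas phase that comes to 8.9 kcal/mol. Beside it stands a barrier in electronic energy above the complex of the two partners at ωB97M-V/def2-TZVP//B3LYP-D3(BJ)/def2-SVP in the gas phase that comes to 12.4 kcal/mol.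

Do the two new bonds form together or one after the other? Along the path S5-C3 lags behind C8-C7. In the computed path, C8-C7 is half changed at 36% of the stretch of the path in which the bonds change, and S5-C3 is half changed at 52% of that stretch.

At the next point the bonds to read are again C8-C7 and S5-C3. At 50% of the stretch of the path in which the bonds change the electronic energy at B3LYP-D3(BJ)/def2-SVP in the gas phase is 1.4 kcal/mol below the complex of the two partners, with C8-C7 at 1.80 Å (bond order 0.74), S5-C3 at 2.74 Å (0.43).

The point at 50% of that stretch is not the path's end: its energy stands 36.0 kcal/mol above the minimum at the product end of the path. The calculation gives a reaction energy in electronic energy between the minima at the two ends of the path at B3LYP-D3(BJ)/def2-SVP in the gas phase that comes to -37.4 kcal/mol. On the same geometries the more reliable ωB97M-V/def2-TZVP gives this step a reaction energy of -47.0 kcal/mol.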